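Question: how high is the barrier of the cycloaddition of `[CH2:5]=[CH:6][C:1](=[CH2:7])C` and `[CH2:2]=[CH:9]C(=O)N(C)C`, and by how many kcal/mol does the number move when the level of theory is changed?

At the saddle point the reacting atoms form a ring of six: C1, C6, C5, C9, C2 and C7. Four of them belong to the diene `C[C:1]([CH:6]=[CH2:5])=[CH2:7]`, where C1 carries the methyl group and holds the methylene end C7, and where C6 holds the methylene end C5. The other two belong to `CN(C)C(=O)[CH:9]=[CH2:2]`, where C9 carries the dimethylamide group and C2 is the methylene end. Two new bonds are needed: C5-C9 forms and C7-C2 forms. Within the diene, C5-C6 drops to a single bond, C1-C7 drops to a single bond, and C6-C1 rises to a double bond. In the other partner, C9-C2 drops to a single bond. The product is `C[C:1]1=[CH:6][CH2:5][C@@H:9](C(=O)N(C)C)[CH2:2][CH2:7]1`, a cyclohexene with the amide group on C9. The diene reacts s-cis, and the saddle point treated is the exo one.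

The convention for the energies comes next: barriers are counted from the separated molecules; unless something else is named they are given in electronic energy, in the gas phase, at B3LYP-D3(BJ)/def2-SVP. The saddle point and the minima on both sides were optimised at that level, and every other level is a single point on those structures. For the geometry's own level the calculation gives a barrier of 10.2 kcal/mol in electronic energy above the separated molecules at B3LYP-D3(BJ)/def2-SVP in the gas phase. The accompanying value for the whole step is a reaction energy of -47.2 kcal/mol in electronic energy between the separate, relaxed molecules of the two sides at B3LYP-D3(BJ)/def2-SVP in the gas phase.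

What happens when the same method is paired with the other basis set? The calculation then gives a barrier of 14.0 kcal/mol in electronic energy above the separated molecules at B3LYP-D3(BJ)/def2-TZVP//B3LYP-D3(BJ)/def2-SVP in the gas phase. As for the shift, set against B3LYP-D3(BJ)/def2-SVP, B3LYP-D3(BJ)/def2-TZVP//B3LYP-D3(BJ)/def2-SVP raises the barrier, counted from the separated molecules, by 3.8 kcal/mol, both in electronic energy in the gas phase. Here the calculation also gives a reaction energy of -39.6 kcal/mol in electronic energy between the separate, relaxed molecules of the two sides at B3LYP-D3(BJ)/def2-TZVP//B3LYP-D3(BJ)/def2-SVP in the gas phase.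

What does the next level give? The result is a barrier of 10.8 kcal/mol in electronic energy above the separated molecules at PBE0-D3(BJ)/def2-TZVP//B3LYP-D3(BJ)/def2-SVP in the gas phase. In comparison, set against B3LYP-D3(BJ)/def2-SVP, PBE0-D3(BJ)/def2-TZVP//B3LYP-D3(BJ)/def2-SVP moves the barrier, counted from the separated molecules, by 0.6 kcal/mol, which counts as about the same, both in electronic energy in the gas phase.

A further level yields a barrier of 16.2 kcal/mol in electronic energy above the separated molecules at M06-2X/def2-TZVP//B3LYP-D3(BJ)/def2-SVP in the gas phase. For this one, set against B3LYP-D3(BJ)/def2-SVP, M06-2X/def2-TZVP//B3LYP-D3(BJ)/def2-SVP raises the barrier, counted from the separated molecules, by 5.9 kcal/mol, both in electronic energy in the gas phase.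

One level remains, for which the calculation gives a barrier of 13.9 kcal/mol in electronic energy above the separated molecules at ωB97M-V/def2-SVP//B3LYP-D3(BJ)/def2-SVP in the gas phase. As for its shift, set against B3LYP-D3(BJ)/def2-SVP, ωB97M-V/def2-SVP//B3LYP-D3(BJ)/def2-SVP raises the barrier, counted from the separated molecules, by 3.7 kcal/mol, both in electronic energy in the gas phase.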